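`C[C@@:7]1([CH:3]=O)[CH:5]=[CH:4][CH:9]=[C:2]1C1CCCC1>>C[C:7]1=[CH:5][CH:4]=[CH:9][C@:2]1(C1CCCC1)[CH:3]=O`

`COc1ccccc1[C:2]1=[CH:9][CH:4]=[CH:5][C@@:7]1(C)[CH:3]=O>>COc1ccccc1[C@:2]1([CH:3]=O)[CH:9]=[CH:4][CH:5]=[C:7]1C`

The two reactions drawn here belong to one class: read from left to right, each is a [1,5]-sigmatropic shift of an acyl group around a cyclopentadiene ring.

Single change between the two structures: the group on C2, which is a cyclopentyl ring in the cyclopentyl member and, in the 2-methoxyphenyl member, a benzene ring joined through one carbon, with the methoxy group on the ring carbon next to that one. Each reactant is a cyclopentadiene, a five-membered all-carbon ring with two double bonds. Going round the ring: C7, C5, C4, C9, C2, then back to C7. In the reactants C4-C5 and C2-C9 are the double bonds. C7 is the saturated ring carbon, and it carries a methyl group and a formyl group, attached through C3.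

In both members C3-C2 forms and C3-C7 breaks, and the ring stays intact. C2-C9 drops to a single bond, as does C4-C5; C7-C5 rises to a double bond, as does C9-C4. The changed group therefore sits directly on a reacting atom: C2, the atom that gains the bond to C3. The methyl group stays on C7, the atom that loses that bond.

Each product is a cyclopentadiene too, with C2 now the saturated ring carbon, carrying the changed group and the formyl group, and with C7 now a doubly bonded ring carbon that keeps its methyl group.

Either member's barrier starts from the reactant at its lowest located minimum; two barriers that lie 1.0 kcal/mol or less apart count as too close to call; both media use one set of geometries, optimised in the gas phase; all barriers here are electronic energies from one level, B3LYP-D3(BJ)/def2-SVP.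

The cyclopentyl member comes to a barrier of 13.8 kcal/mol in the gas phase, the 2-methoxyphenyl member to one of 17.7 kcal/mol: the two lie 3.9 kcal/mol apart, and the cyclopentyl member has the lower barrier.

In a conductor-like polarizable continuum model of acetonitrile the calculation gives 14.4 kcal/mol for the cyclopentyl member and 17.4 kcal/mol for the 2-methoxyphenyl member: the cyclopentyl member has the lower barrier, by 3.0 kcal/mol.

The barriers move by +0.6 kcal/mol for the cyclopentyl member and by -0.3 kcal/mol for the 2-methoxyphenyl member between the gas phase and the conductor-like model of acetonitrile; taken as the 2-methoxyphenyl member's barrier less the cyclopentyl member's, the gap is +3.9 kcal/mol in the gas phase and +3.0 kcal/mol in the conductor-like model of acetonitrile, a move of 0.9 kcal/mol.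

Across 119 counted pairs of 98 reactions in this class, barriers move by 0.4 kcal/mol in the median, gaps by 0.3 kcal/mol, each taken without its sign; in eight of ten pairs the gap moves by 0.7 kcal/mol at most; where the gap is called in the gas phase, in 33 pairs, the order holds in the conductor-like model of acetonitrile in 28, turns in none and is too close to call in 5; the class's count takes in this pair too.

For a further pair of this class, the estimate of the gap in the conductor-like model of acetonitrile is the gap in the gas phase, to within 0.7 kcal/mol in eight cases of ten; a barrier by itself moves by 0.4 kcal/mol in the median, more than a gap (0.3 kcal/mol) but less than twice as far; none of these numbers says how accurate the continuum model is.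

This pair's own move of the gap, 0.9 kcal/mol, lies beyond the 0.7 kcal/mol that covers eight cases of ten; the pair's order holds: the cyclopentyl member has the lower barrier in the gas phase and in the conductor-like model of acetonitrile.

How often such an estimate holds was counted on some computed cases of the class; for further cases it may hold less often.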